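`N/[C:5](O)=[CH:9]\C[CH:3]=O`

Both reactants carry the same chain: an aldehyde carbon C3 bearing the hydrogen H3, one methylene group, and then the alkene carbons C9 and C5. The hydroxy member is `N/[C:5](O)=[CH:9]\C[CH:3]=O` and the methyl member is `C/[C:5](N)=[CH:9]/C[CH:3]=O`. In each, C5 bears an amino group, and the group that varies is the second substituent on C5. That position sits directly on a reacting atom. As drawn, C3-C9 forms and closes a three-membered ring that keeps the carbonyl group, now as a ketone. H3 is handed over in the same step: C3-H3 breaks and C5-H3 forms. The alkene bond C5-C9 drops to a single bond. The products are `N[C@@H](O)[C@H]1CC1=O` and `CC(N)C1CC1=O`. At the transition state the reacting atoms form a ring of four atoms.

The forecaster reasoned that electron density would flow out of the alkene as the ring closes. It reasoned that C5 would become electron-poor until the hydrogen arrives. A hydroxy group was expected to support such a carbon better than a methyl group would. The same donation should also make C9 the stronger nucleophile toward C3. The forecaster thought that the doubly substituted alkene of the hydroxy reactant would itself be stabilised, so that part of the benefit should cancel. The hydroxy member was therefore expected to have the lower barrier, by an amount that should stay limited.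

For all that comes next, energies are given in electronic energy at ωB97M-V/def2-TZVP//B3LYP-D3(BJ)/def2-SVP in the gas phase, unless something else is named, and a barrier is counted from the minimum at the reactant end of the path. On the order of the two barriers, the blind forecast that the hydroxy member would have the lower barrier holds: the barrier in electronic energy above the minimum at the reactant end of the path at ωB97M-V/def2-TZVP//B3LYP-D3(BJ)/def2-SVP in the gas phase for the methyl member, 71.5 kcal/mol, is higher than that for the hydroxy member, 69.7 kcal/mol. The blind forecast of 3.0 kcal/mol for the gap by which the hydroxy member would lie below the other, both barriers taken in electronic energy above the minimum at the reactant end of the path at ωB97M-V/def2-TZVP//B3LYP-D3(BJ)/def2-SVP in the gas phase, came out 1.2 kcal/mol too large, which counts as a hit. Set side by side, the barrier in electronic energy above the minimum at the reactant end of the path at ωB97M-V/def2-TZVP//B3LYP-D3(BJ)/def2-SVP in the gas phase of the hydroxy member lies 1.8 kcal/mol below that of the methyl member.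

The transition states can now be inspected bond by bond; by bond order is meant the Wiberg bond order in the IAO basis, by charge the IAO charge, at B3LYP-D3(BJ)/def2-SVP. The varied group stands on C5, and the bond to ask about there is C5-H3. In the calculation C5-H3 has made 41% of its change in bond order at the transition state of the hydroxy member, while C5-H3 has made 36% of its change in bond order at the transition state of the methyl member. The other end of the hydrogen transfer is C3-H3, for which the share of its change in bond order that C3-H3 has made at the transition state of the methyl member, 44%, is smaller than that at the transition state of the hydroxy member, 51%. The ring closure comes next. Within the hydroxy member C3-C9 is further along than C5-H3 at the transition state of the hydroxy member, and at the transition state of the hydroxy member, C3-H3 is less advanced than C3-C9. Within the methyl member at the transition state of the methyl member, C5-H3 is less advanced than C3-C9, and C3-C9 is further along than C3-H3 at the transition state of the methyl member. Across the pair, the two members are about the same in the share of its change in bond order that C3-C9 has made and the charge on C3, all at the transition state. As for the place along the path, the transition state is central in both members. The charge on the substituted carbon is the remaining contrast: the charge on C5 at the transition state of the methyl member, 0.19 e, is more negative than that at the transition state of the hydroxy member, 0.36 e. Its neighbour carries a charge of -0.27 e on C9 at the transition state of the hydroxy member and a charge of -0.25 e on C9 at the transition state of the methyl member. Where the step ends is the final point: the reaction energy in electronic energy between the minima at the two ends of the path at ωB97M-V/def2-TZVP//B3LYP-D3(BJ)/def2-SVP in the gas phase for the methyl member, 22.5 kcal/mol, is lower than that for the hydroxy member, 25.7 kcal/mol.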